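`C[C:9]([O:8][C@@H:4](c1ccc(Cl)cc1)[CH:5]=[CH2:2])=[CH2:3]`

The ring in which the bonds change has six atoms, C3, C9, O8, C4, C5 and C2, and the reaction as drawn contains each of them: `C[C:9]([O:8][C@@H:4](c1ccc(Cl)cc1)[CH:5]=[CH2:2])=[CH2:3]>>C[C:9](=[O:8])[CH2:3][CH2:2]/[CH:5]=[CH:4]/c1ccc(Cl)cc1`. The step drawn here, read from left to right, is a Claisen-type [3,3]-sigmatropic rearrangement of an allyl vinyl or allyl aryl ether, sulfide or amine.

In the reactant, O8 links C9 to C4. C9 carries a methyl group and the methylene end C3; C4 carries the chlorophenyl ring and C5, which is doubly bonded to the methylene end C2. C3 and C2 stand at opposite ends of this chain of six atoms, and the ring closes between them: C3-C2 forms, while O8-C4 breaks. Along the chain, C9-O8 rises to a double bond, C4-C5 rises to a double bond, C3-C9 drops to a single bond and C5-C2 drops to a single bond. As drawn, the product is a ketone at C9, with C3 and C2 as a two-carbon link to the new alkene C5-C4, which bears the chlorophenyl ring. At the saddle point, the six atoms of the ring lie roughly as in the chair form of cyclohexane, not as in its boat form.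

How high does that saddle point stand? From which starting point is its height counted? And how far does the number move with the level of theory, and with a continuum around the molecule?

What follows is electronic energy at ωB97M-V/def2-TZVP on geometries from B3LYP-D3(BJ)/def2-SVP in the gas phase, with each barrier counted from the reactant at its lowest located minimum, wherever nothing else is named. Counted in that way, the step carries a 29.8 kcal/mol barrier above the reactant at its lowest located minimum, in electronic energy at ωB97M-V/def2-TZVP//B3LYP-D3(BJ)/def2-SVP in the gas phase.

One and the same saddle point can be counted from a second zero as well. The path has a minimum of its own at its reactant end, and there the step shows a 26.2 kcal/mol barrier above the minimum at the reactant end of the path, in electronic energy at ωB97M-V/def2-TZVP//B3LYP-D3(BJ)/def2-SVP in the gas phase.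

Next comes the level of theory, with the geometries held fixed. The barrier in electronic energy above the reactant at its lowest located minimum in the gas phase, always with the saddle point and the minima on both sides as optimised at B3LYP-D3(BJ)/def2-SVP, comes to 23.9 kcal/mol at B3LYP-D3(BJ)/def2-SVP, 21.7 kcal/mol at B3LYP-D3(BJ)/def2-TZVP, 30.6 kcal/mol at M06-2X/def2-TZVP, 28.7 kcal/mol at ωB97X-D/6-311+G(d,p) and 29.8 kcal/mol at ωB97M-V/def2-TZVP. Each of these numbers can also be read against the level of the geometry itself. In one comparison, going from B3LYP-D3(BJ)/def2-SVP to B3LYP-D3(BJ)/def2-TZVP//B3LYP-D3(BJ)/def2-SVP, in electronic energy in the gas phase, lowers the barrier, counted from the reactant at its lowest located minimum, by 2.2 kcal/mol. In a second, going from B3LYP-D3(BJ)/def2-SVP to M06-2X/def2-TZVP//B3LYP-D3(BJ)/def2-SVP, in electronic energy in the gas phase, raises the barrier, counted from the reactant at its lowest located minimum, by 6.7 kcal/mol. In a third, going from B3LYP-D3(BJ)/def2-SVP to ωB97X-D/6-311+G(d,p)//B3LYP-D3(BJ)/def2-SVP, in electronic energy in the gas phase, raises the barrier, counted from the reactant at its lowest located minimum, by 4.8 kcal/mol.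

The continuum comes in at the level of the geometry. Here, the barrier, counted from the reactant at its lowest located minimum, falls by 2.0 kcal/mol on the way from the gas phase into a conductor-like polarizable continuum model of acetonitrile, at B3LYP-D3(BJ)/def2-SVP, in electronic energy. Next, the barrier, counted from the reactant at its lowest located minimum, falls by 2.0 kcal/mol on the way from the gas phase into the SMD (solvation model based on density) continuum model of acetonitrile, at B3LYP-D3(BJ)/def2-SVP, in electronic energy. Last among the media, the barrier, counted from the reactant at its lowest located minimum, falls by 1.3 kcal/mol on the way from the gas phase into the SMD (solvation model based on density) continuum model of toluene, at B3LYP-D3(BJ)/def2-SVP, in electronic energy.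

Where does the step lead? The path ends with a reaction energy that comes to -25.7 kcal/mol between the minima at the two ends of the path, in electronic energy at B3LYP-D3(BJ)/def2-SVP in the gas phase. The step has a reaction energy that comes to -24.5 kcal/mol between the minima at the two ends of the path, in electronic energy at ωB97M-V/def2-TZVP//B3LYP-D3(BJ)/def2-SVP in the gas phase.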